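`CC[C:7]1=[CH:1][CH2:2][N:4]=[N:9][C@@H:5]1c1ccccc1>>CC/[C:7]([CH:1]=[CH2:2])=[CH:5]/c1ccccc1.[N:4]#[N:9]`

`F[C:7]1=[CH:1][CH2:2][N:4]=[N:9][C@H:5]1c1ccccc1>>F/[C:7]([CH:1]=[CH2:2])=[CH:5]/c1ccccc1.[N:4]#[N:9]`

Read from left to right, both reactions drawn here are of one class: each is a retro-Diels-Alder loss of dinitrogen from a 3,6-dihydropyridazine to a diene.

One swap separates the two structures: the ethyl member carries an ethyl group on C7, and the fluoro member carries a fluorine atom there. Everything else in the drawing is shared, apart from a mirrored spatial arrangement at C5, which does not affect the barriers. Each reactant is a six-membered ring with two neighbouring nitrogen atoms in it. Going round: C7 is double-bonded to C1, C1 joins the methylene carbon C2, C2 joins N4, N4 is double-bonded to N9, N9 joins C5, and C5 bears the phenyl group and is bonded to C7. The bond changes are the same for both members. C2-N4 breaks and C5-N9 breaks; no bond forms between atoms that start out unbonded. N9-N4 rises to a triple bond, C2-C1 rises to a double bond, C7-C5 rises to a double bond, and C1-C7 drops to a single bond. Now the position of the swap: C7 neither gains nor loses a neighbour, and it stands right next to C5, which loses its bond to N9. The products are dinitrogen, from N4 and N9, and an open-chain diene with the phenyl group on C5 and the varied group on C7.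

Each structure is the one optimised at B3LYP-D3(BJ)/def2-SVP, whatever the level of its energy; all barriers here are electronic energies in the gas phase; a gap is called only where it is larger than 1.0 kcal/mol; both members' barriers are counted from the reactant at its lowest located minimum.

At M06-2X/def2-TZVP the calculation gives 13.4 kcal/mol for the ethyl member and 11.4 kcal/mol for the fluoro member: the fluoro member has the lower barrier, by 2.0 kcal/mol.

The barriers at ωB97M-V/def2-TZVP are 14.8 kcal/mol for the ethyl member and 12.9 kcal/mol for the fluoro member: the two lie 1.9 kcal/mol apart, and the fluoro member has the lower barrier.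

Set against M06-2X/def2-TZVP, ωB97M-V/def2-TZVP moves the ethyl member's barrier by +1.4 kcal/mol and the fluoro member's by +1.5 kcal/mol; taken as the fluoro member's barrier less the ethyl member's, the gap is -2.0 kcal/mol at M06-2X/def2-TZVP and -1.9 kcal/mol at ωB97M-V/def2-TZVP, a move of 0.1 kcal/mol.

For the 315 pairs counted in this class, which 253 reactions make up, 1.1 kcal/mol is the median size of a barrier's move and 0.2 kcal/mol that of a gap's; eight of ten gaps move by 0.3 kcal/mol or less; where the gap is called at M06-2X/def2-TZVP, in 146 pairs, the order holds at ωB97M-V/def2-TZVP in 133, turns in none and is too close to call in 13; this pair is one of those counted.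

As for a further pair of this class, the gap at M06-2X/def2-TZVP stands for the gap at ωB97M-V/def2-TZVP, give or take 0.3 kcal/mol in eight cases of ten; the barriers themselves move at least twice as far: 1.1 kcal/mol in the median against 0.2 kcal/mol; none of these numbers says how accurate either level is.

With 0.1 kcal/mol, the move of this pair's gap lies within the allowance of 0.3 kcal/mol; the pair's order holds: the fluoro member has the lower barrier at M06-2X/def2-TZVP and at ωB97M-V/def2-TZVP.

How often such an estimate holds was counted on some computed cases of the class; for further cases it may hold less often.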